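Which bonds change in the step `C[Si](C)(C)O[CH2:7][C:5][O:4]C>>C[Si](C)(C)O/[CH:7]=[CH:5]/[O:4]C`, and which groups sit at the reacting atoms? The step drawn here, read from left to right, is a 1,2-shift of hydrogen in a singlet carbene. A methoxy group sits on C5, the carbene carbon of the reactant `C[O:4][C:5][CH2:7]O[Si](C)(C)C`, bound through O4, and C7 is the only other partner of C5. C7 is a methylene carbon that bears H7, a second hydrogen and the oxygen of a trimethylsilyloxy group. H7 passes from C7 to C5: the H7-C5 bond forms and the H7-C7 bond breaks. C7-C5 rises to a double bond. The product `C[O:4]/[CH:5]=[CH:7]/O[Si](C)(C)C` is an alkene with the methoxy group and the former H7 on C5, and with the trimethylsilyloxy group and one hydrogen on C7. As drawn, the methoxy and trimethylsilyloxy groups stand trans across the double bond. One set of geometries, optimised at B3LYP-D3(BJ)/def2-SVP, serves both levels; the comparison is of electronic energies in the gas phase; reaction energies are differences between the reactant and the product, each at its lowest located minimum. The reaction energy of this step is -47.3 kcal/mol at M06-2X/def2-TZVP, -44.6 kcal/mol at ωB97M-V/def2-TZVP; the shift is +2.7 kcal/mol. In this class, with 117 steps counted, the median shift is +2.5 kcal/mol and eight of ten fall between +1.8 kcal/mol and +3.1 kcal/mol; this step, one of those counted, lies inside that span. For a further step in this class, add 2.5 kcal/mol to its reaction energy at M06-2X/def2-TZVP to estimate the one at ωB97M-V/def2-TZVP; the margin is 0.7 kcal/mol, as far as that span reaches from the median; it is the shift's spread that the margin measures: how near either level comes to the true value is another matter. Applied to this step, the rule turns -47.3 kcal/mol into -44.8 kcal/mol (plus 2.5 kcal/mol), against -44.6 kcal/mol at ωB97M-V/def2-TZVP; the difference, 0.2 kcal/mol, is inside the margin.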